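The question: which bonds change in the step `COC(=O)[C:2]1=[C:5](c2ccc(Br)cc2)[C@H:6]2O[C@@H:9]1[CH:1]=[CH:8]2>>COC(=O)[C:2]#[C:5]c1ccc(Br)cc1.o1[cH:6][cH:8][cH:1][cH:9]1`, and how high is its barrier?

C2 carries the methyl ester group and C5 carries the para-bromophenyl group, and these two atoms share a double bond. Next to them stand the two bridgehead carbons: C9 is bonded to C2, and C6 is bonded to C5. Each bridgehead bears one hydrogen and one bond to the bridging oxygen. The remaining two carbons, C1 and C8, each bear one hydrogen and share the second double bond of the bicycle; C1 is bonded to C9, and C8 to C6. The six carbons form a six-membered ring, and the oxygen spans it, which closes two five-membered rings.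

Now the right-hand side. One molecule gives two: an alkyne that keeps the ester group and the bromophenyl group, and furan. In the alkyne, C2 and C5 are joined by a triple bond; in furan, C6, C8, C1, C9 and the oxygen make up a five-membered ring. So C6-C5 breaks and C9-C2 breaks, and no bond forms between atoms that were unbonded. C2-C5 rises to a triple bond. In the part that becomes furan, C6-C8 rises to a double bond, C1-C9 rises to a double bond and C8-C1 drops to a single bond. As drawn, the step is the reverse of a cycloaddition of furan to the alkyne. The bridging oxygen of the bicycle is the ring oxygen of furan, and it keeps both its carbon-oxygen bonds. Every hydrogen stays on its carbon, and nothing changes within the ester group or the bromophenyl ring. What the drawing leaves open is the height of the barrier.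

Energies are electronic, at B3LYP-D3(BJ)/def2-SVP; the barrier is counted from the minimum at the reactant end of the path; each number in a solvent rests on single points at the gas-phase geometries and is set against the gas phase; 0.5 kcal/mol or less counts as about the same. The calculation finds a barrier of 35.6 kcal/mol in the gas phase for this cleavage. The conductor-like model raises the barrier by 0.1 kcal/mol in acetonitrile and raises it by 0.1 kcal/mol in toluene: both count as about the same as in the gas phase. SMD raises the barrier by 0.7 kcal/mol in acetonitrile and raises it by 0.6 kcal/mol in toluene. For acetonitrile SMD leaves the barrier 0.6 kcal/mol above the conductor-like model's, the larger of the two gaps between the models. Charges are IAO charges. The labelled atoms are C1, C2, C5, C6, C8 and C9, the ring carbons of the bicycle as drawn, at which C6-C5 and C9-C2 break, C6-C8 and C1-C9 rise to double bonds, C2-C5 rises to a triple bond and C8-C1 drops to a single bond. At the transition state the labelled atoms bear about as much charge, signs aside, as at the reactant end of the path. Take 100 steps computed alike whose labelled atoms bear about as much charge, signs aside, at the transition state: acetonitrile in the conductor-like model lowers the barrier in 48 of them, leaves it about the same in 35 and raises it in 17; this step is among the 35 with about the same barrier; in SMD acetonitrile raises this step's barrier.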